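In `O=[C:9]1[CH:2]=[C:6](c2ccncc2)[C@H:8]1F>>O=[C:9]=[CH:2]/[C:6](c1ccncc1)=[CH:8]/F`, the four-membered ring on the left carries a carbonyl oxygen on C9, a fluorine and a hydrogen on C8, a pyridyl ring on C6 and a lone hydrogen on C2. C9 is bonded to both C2 and C8 in that ring, and C2 and C6 share its one carbon-carbon double bond. On the right the four-membered ring is gone: C9-C8 breaks, C9-C2 rises to a double bond, C6-C8 rises to a double bond and C2-C6 drops to a single bond. The fluorine now stands on an alkene carbon, and C9 is the middle carbon of a ketene.

As drawn, from left to right, this step is an electrocyclic ring opening of a cyclobutenone to a vinylketene.

From these structures the forecaster reasoned that the fluorine on C8 would turn outward during the opening. It reasoned that the filled lone pairs of fluorine would repel the electron density at the breaking bond. The outward path was thought to be easier than the opening of an unsubstituted cyclobutenone. The pyridyl ring on C6 should conjugate with the opening system and ease the climb further. The forecaster reasoned that opening the ring would release energy. The forecaster argued that forming a cumulated ketene would pay for that release. A fluorine moved onto an alkene carbon should cost energy as well. Conjugation with the pyridyl ring should pull the step back toward neutral. The forecaster concluded that the product would lie above the reactant.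

An energy now needs a convention: the level is ωB97M-V/def2-TZVP//B3LYP-D3(BJ)/def2-SVP in the gas phase and the energies are given in electronic energy, unless something else is named; a barrier is counted from the reactant at its lowest located minimum. The calculation gives the opening a 25.8 kcal/mol barrier in electronic energy above the reactant at its lowest located minimum at ωB97M-V/def2-TZVP//B3LYP-D3(BJ)/def2-SVP in the gas phase. The blind forecast of 27.0 kcal/mol for the barrier in electronic energy above the reactant at its lowest located minimum at ωB97M-V/def2-TZVP//B3LYP-D3(BJ)/def2-SVP in the gas phase came out 1.2 kcal/mol too high, which counts as a hit.

The first correction, zero-point energy, yields a 24.1 kcal/mol barrier in electronic energy with zero-point energy above the reactant at its lowest located minimum at ωB97M-V/def2-TZVP//B3LYP-D3(BJ)/def2-SVP in the gas phase. Enthalpy comes next, with a 24.1 kcal/mol barrier in enthalpy above the reactant at its lowest located minimum at ωB97M-V/def2-TZVP//B3LYP-D3(BJ)/def2-SVP in the gas phase. The harmonic free energy stands at a 24.3 kcal/mol barrier in free energy (harmonic, 1 atm) above the reactant at its lowest located minimum at ωB97M-V/def2-TZVP//B3LYP-D3(BJ)/def2-SVP in the gas phase. The treatment of the low modes gives a 24.2 kcal/mol barrier in free energy (low modes after Grimme, 1 atm) above the reactant at its lowest located minimum at ωB97M-V/def2-TZVP//B3LYP-D3(BJ)/def2-SVP in the gas phase. A standard state is the reference concentration at which the free energy of a dissolved species is counted. On that footing the harmonic treatment gives a 24.3 kcal/mol barrier in free energy (harmonic, 1 M) above the reactant at its lowest located minimum at ωB97M-V/def2-TZVP//B3LYP-D3(BJ)/def2-SVP in the gas phase. The low-mode treatment gives a 24.2 kcal/mol barrier in free energy (low modes after Grimme, 1 M) above the reactant at its lowest located minimum at ωB97M-V/def2-TZVP//B3LYP-D3(BJ)/def2-SVP in the gas phase.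

The count can also start from the minimum at the reactant end of the path, and that zero gives a 25.8 kcal/mol barrier in electronic energy above the minimum at the reactant end of the path at ωB97M-V/def2-TZVP//B3LYP-D3(BJ)/def2-SVP in the gas phase.

The step ends with a reaction energy in electronic energy between the minima at the two ends of the path at ωB97M-V/def2-TZVP//B3LYP-D3(BJ)/def2-SVP in the gas phase that comes to 1.2 kcal/mol. The geometry level reports a reaction energy in electronic energy between the minima at the two ends of the path at B3LYP-D3(BJ)/def2-SVP in the gas phase that comes to -1.1 kcal/mol. The separated molecules have a reaction energy in electronic energy between the separate, relaxed molecules of the two sides at ωB97M-V/def2-TZVP//B3LYP-D3(BJ)/def2-SVP in the gas phase that comes to 1.2 kcal/mol. The blind forecast of 3.0 kcal/mol for the reaction energy in electronic energy between the separate, relaxed molecules of the two sides at ωB97M-V/def2-TZVP//B3LYP-D3(BJ)/def2-SVP in the gas phase came out 1.8 kcal/mol too high, which counts as a hit.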